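`CC(=O)[CH:6]=[N+:5]=[N-:4].C[C:7]1=[C:8](C)C(=O)OC1=O`

Which bonds have to be made and broken between C6, N5, N4, C7 and C8 in `CC(=O)[CH:6]=[N+:5]=[N-:4].C[C:7]1=[C:8](C)C(=O)OC1=O>>CC(=O)[C@H:6]1[N:5]=[N:4][C@:8]2(C)C(=O)OC(=O)[C@:7]12C`, and how does the barrier of this step stand among those of its class? The step drawn here, read from left to right, is a 1,3-dipolar cycloaddition of a diazo compound to an alkene.

C6-C7 and N4-C8 are the two new bonds, and each joins an end of the diazo unit to an end of the alkene. No bond breaks as drawn: C6-N5 drops to a single bond, and C7-C8 drops to a single bond. The diazo compound is a diazo ketone. C6 bears one hydrogen and an acetyl group and is doubly bonded to N5, which is in turn doubly bonded to the terminal nitrogen N4. As drawn, N5 carries a positive formal charge and N4 a negative one. The alkene is a cyclic anhydride, a five-membered ring made up of C7, C8, two carbonyl carbons and one ring oxygen. C7 and C8 are joined by the double bond of that ring; each bears a methyl group and each is bonded to one of the carbonyl carbons.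

The product holds a new five-membered ring of C6, N5, N4, C8 and C7, which shares the C7-C8 bond with the anhydride ring. Its two nitrogens are joined by a double bond and bear no formal charge. C6 now bears its hydrogen and acetyl group on a saturated carbon, C7 and C8 each bear their methyl group on a saturated carbon, and all three are drawn as stereocentres.

Counted from the separated molecules: electronic energies, gas phase, geometries from B3LYP-D3(BJ)/def2-SVP throughout. From B3LYP-D3(BJ)/def2-SVP to B3LYP-D3(BJ)/def2-TZVP this step's barrier goes from 14.6 kcal/mol to 19.5 kcal/mol: by +4.9 kcal/mol. The 633 steps of its class computed alike show +2.9 kcal/mol in the median for that change, eight of ten between +2.1 kcal/mol and +4.3 kcal/mol: this step lies over the upper end of that span. For a next step of this class computed alike: add the class's median to the barrier at B3LYP-D3(BJ)/def2-SVP and allow for 1.4 kcal/mol: so near the sum came to the barrier at B3LYP-D3(BJ)/def2-TZVP in eight of ten or more of these steps. For this step the sum did not come within the allowance: 17.5 kcal/mol, 2.0 kcal/mol from its barrier at B3LYP-D3(BJ)/def2-TZVP.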